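`C=C/[CH:8]=[N+:2](\C)[CH2-:4].C/[CH:5]=[CH:9]/CO`

The question: what does a vinyl group on C8, put in the place of a methyl group, do to the barrier of this ring closure?

The vinyl member is drawn as `C=C/[CH:8]=[N+:2](\C)[CH2-:4].C/[CH:5]=[CH:9]/CO>>C=C[C@H:8]1[N:2](C)[CH2:4][C@H:5](C)[C@H:9]1CO`. Its dipole is `C=C/[CH:8]=[N+:2](\C)[CH2-:4]`, and the methyl member has `C/[N+:2]([CH2-:4])=[CH:8]\C` in that role. In both, N2 carries the formal positive charge and is bonded to a methyl group, to C4 and to C8. C4 is a methylene end with the formal negative charge. The group that varies stands directly on C8, one of the two atoms of the dipole that take up a new bond. The alkene `C/[CH:5]=[CH:9]/CO` bears a methyl group on C5 and a hydroxymethyl group on C9. Two bonds form, C8-C9 and C4-C5, and they close a ring of five atoms.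

The forecaster reasoned that the filled orbital of the dipole meeting the empty orbital of the alkene should decide the matter. It expected a methyl group on C8 to push that orbital up a little and to leave C8 open for bonding. The forecaster reasoned that a vinyl group would extend the conjugation and spread charge away from C4 and C8. It expected that filled orbital to lie lower with vinyl and the conjugation to be largely given up in the transition state. The forecaster concluded that the methyl member would have the lower barrier and put a figure on the gap.

Unless something else is named, an energy here is an electronic energy at ωB97M-V/def2-TZVP on geometries from B3LYP-D3(BJ)/def2-SVP in the gas phase and a barrier is counted from the separated molecules. The blind forecast that the methyl member would have the lower barrier holds: the barrier in electronic energy above the separated molecules at ωB97M-V/def2-TZVP//B3LYP-D3(BJ)/def2-SVP in the gas phase for the vinyl member, 0.5 kcal/mol, is higher than that for the methyl member, -2.2 kcal/mol. On the size of the gap, the blind forecast of 2.0 kcal/mol for the gap by which the methyl member would lie below the other, both barriers taken in electronic energy above the separated molecules at ωB97M-V/def2-TZVP//B3LYP-D3(BJ)/def2-SVP in the gas phase, came out 0.7 kcal/mol too small, which counts as a hit. In the calculation, the barrier in electronic energy above the separated molecules at ωB97M-V/def2-TZVP//B3LYP-D3(BJ)/def2-SVP in the gas phase of the vinyl member lies 2.7 kcal/mol above that of the methyl member. For comparison, the barrier in electronic energy above the separated molecules at B3LYP-D3(BJ)/def2-SVP in the gas phase for the vinyl member, -3.6 kcal/mol, is higher than that for the methyl member, -6.4 kcal/mol.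

The charges are IAO charges and the bond orders are of Wiberg's kind, in the IAO basis, at B3LYP-D3(BJ)/def2-SVP. The group stands on C8, and the bond that this atom forms comes up for inspection here. How long is C8-C9 in each transition state? C8-C9 at the transition state of the vinyl member, 2.51 Å, is shorter than that bond at the transition state of the methyl member, 2.55 Å. And C4-C5, at the other end of the dipole? C4-C5 at the transition state of the vinyl member, 2.31 Å, is shorter than that bond at the transition state of the methyl member, 2.50 Å.

Now each member by itself. In the vinyl member, C4-C5 at the transition state of the vinyl member, 2.31 Å, is shorter than C8-C9, 2.51 Å. In the methyl member, C8-C9 at the transition state of the methyl member, 2.55 Å, is longer than C4-C5, 2.50 Å. C4-C5 and C8-C9 are about equally far along at the transition state of the methyl member. The transition state is early in both members.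

Where does each member end? The reaction energy in electronic energy between the separate, relaxed molecules of the two sides at ωB97M-V/def2-TZVP//B3LYP-D3(BJ)/def2-SVP in the gas phase for the methyl member, -76.9 kcal/mol, is lower than that for the vinyl member, -68.8 kcal/mol.

Next come the charges on the reacting carbons. Among these, the two members are about the same in the charge on C8, the charge on C9 and the charge on C5, all at the transition state. The atom left to look at is C4, where the charge on C4 at the transition state of the methyl member, -0.32 e, is more negative than that at the transition state of the vinyl member, -0.25 e.

Does the charge on C4 go along with the barrier in this pair?

In this pair the lower barrier in electronic energy above the separated molecules at ωB97M-V/def2-TZVP//B3LYP-D3(BJ)/def2-SVP in the gas phase goes with the more negative charge on C4 at the transition state.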